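`N=[C:6]=[C:7](N)[NH:4][CH3:9]`

I start with the ring. Five atoms take part: H9, C9, N4, C7 and C6. I trace it once round. H9 sits on C9, the methyl carbon. C9 is bonded to N4. N4 is bonded to C7. C7 is bonded to C6. The ring is completed by the contact from C6 to H9.

Now the whole molecule. The reactant is `N=[C:6]=[C:7](N)[NH:4][CH3:9]`. C6 carries a terminal imine nitrogen on one side and C7 on the other, with a double bond drawn to each. C7 carries an amino group and the methylamino nitrogen N4. The product is `[H]/N=[CH:6]/[C:7](N)=[NH+:4]\[CH2-:9]`. I compare the two drawings atom by atom.

H9 moves. C9-H9 breaks. C6-H9 forms. That is one bond of each kind. In the drawing C7-C6 drops to a single bond. C9 ends as a methylene carbon with a formal negative charge. N4 ends with a formal positive charge and a double bond drawn to C7. The molecule stays neutral overall, with the two charges on neighbouring atoms.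

My questions are these. How high is the climb? Where on the path does the transition state lie? Where does H9 stand between its two carbons at a point on the way up, and where near the end?

I need conventions before I go on. For the energies, what follows is electronic energy at B3LYP-D3(BJ)/def2-SVP in the gas phase wherever nothing else is named, with each barrier counted from the minimum at the reactant end of the path. For the bonding, charges are IAO charges and bond orders are Wiberg bond orders in the IAO basis.

I walk the path from the reactant end. I stop on the way up and look at H9 and its two carbon partners. In the calculation, 25% into the stretch of the path in which the bonds change, the electronic energy at B3LYP-D3(BJ)/def2-SVP in the gas phase stands at 17.2 kcal/mol above the minimum at the reactant end of the path; C6-H9 is 1.82 Å long (bond order 0.11), C9-H9 is 1.13 Å long (0.83).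

Next I want the top. I ask where it lies. On that the calculation finds that the transition state comes at 51% of the stretch of the path in which the bonds change. I also want a verdict from the bonds themselves, and judged by how far the bond changes have come, the transition state is central.

How does each of the two bonds to H9 pace its change? For the new bond, C6-H9 reaches half of its change at 49% of the stretch of the path in which the bonds change. For the old bond, C9-H9 reaches half of its change at 48% of that stretch.

Does the path show any break in its shape? Computed along its whole length, the path has a single stage.

Now the height. The path's own level yields a barrier in electronic energy above the minimum at the reactant end of the path at B3LYP-D3(BJ)/def2-SVP in the gas phase that comes to 28.8 kcal/mol. A second level on the same geometry gives a barrier in electronic energy above the minimum at the reactant end of the path at ωB97M-V/def2-TZVP//B3LYP-D3(BJ)/def2-SVP in the gas phase that comes to 34.4 kcal/mol.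

I carry on past the top to the product end. I look once more at H9, now with C6 as its partner and C9 left as the methylene carbon. Close to the end of the stretch, 97% into the stretch of the path in which the bonds change, the electronic energy at B3LYP-D3(BJ)/def2-SVP in the gas phase stands at 16.9 kcal/mol above the minimum at the reactant end of the path; C6-H9 is 1.14 Å long (bond order 0.87), C9-H9 is 2.18 Å long (0.05).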